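All four paths start from the same two molecules, the diazo compound `C[CH:6]=[N+:5]=[N-:7]` and the alkene `C[C:1](C)=[CH:4]C1CCC1`. In the diazo compound, C6 carries a methyl group and a hydrogen, N5 is the central nitrogen and N7 the terminal one. In the alkene, C1 carries two methyl groups, and C4 carries a hydrogen and the cyclobutyl ring. Two bonds form on every path, one from C6 to an alkene carbon and one from N7 to the other alkene carbon. These two bonds close a five-membered ring of C6, N5, N7, C1 and C4. Whichever way the atoms pair, C1-C4 drops to a single bond, and C6-N5 drops to a single bond as well.

The fork has two branches. Path 1, drawn as `C[CH:6]=[N+:5]=[N-:7].C[C:1](C)=[CH:4]C1CCC1>>C[C@H:6]1[N:5]=[N:7][C@H:4](C2CCC2)[C:1]1(C)C`, forms C6-C1 and N7-C4, and path 2 forms the same two bonds. Path 3 and path 4 pair the atoms the other way round and form C6-C4 and N7-C1. Within each pair the bonds are identical, and the configuration at C6 tells the products apart. Path 1 ends in `C[C@H:6]1[N:5]=[N:7][C@H:4](C2CCC2)[C:1]1(C)C` and path 2 in `C[C@@H:6]1[N:5]=[N:7][C@H:4](C2CCC2)[C:1]1(C)C`, while path 3 ends in `C[C@H:6]1[N:5]=[N:7][C:1](C)(C)[C@H:4]1C1CCC1` and path 4 in `C[C@@H:6]1[N:5]=[N:7][C:1](C)(C)[C@H:4]1C1CCC1`. Two questions are open. Does the pairing of the atoms or the configuration at C6 separate the barriers? And how far has each new bond come when the transition state is reached?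

The second question comes first, and it needs a measure: by bond order is meant the Wiberg bond order in the IAO basis, by charge the IAO charge, at B3LYP-D3(BJ)/def2-SVP. At each transition state the reacting atoms form a ring of five atoms. On the branch that pairs C6 with C1, C6-C1 stands at 34% of its change in bond order at the transition state of path 1, and N7-C4 stands at 31% of its change in bond order. For the partner path, C6-C1 stands at 35% of its change in bond order at the transition state of path 2, and N7-C4 stands at 31% of its change in bond order. On the other branch, C6-C4 stands at 34% of its change in bond order at the transition state of path 3, and N7-C1 stands at 30% of its change in bond order. The last of the four structures has its own values: C6-C4 stands at 34% of its change in bond order at the transition state of path 4, and N7-C1 stands at 28% of its change in bond order.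

How high does each of these structures stand? Unless the sentence names something else, read every energy as electronic energy at ωB97M-V/def2-TZVP on geometries from B3LYP-D3(BJ)/def2-SVP in the gas phase and every barrier as measured from the separated molecules. In rising order of the barrier in electronic energy above the separated molecules at ωB97M-V/def2-TZVP//B3LYP-D3(BJ)/def2-SVP in the gas phase: path 4, 15.3 kcal/mol; path 3, 16.9 kcal/mol, and path 1, 17.8 kcal/mol, and path 2, 17.8 kcal/mol, about the same. Now the two paths that form C6-C4 and N7-C1. Path 4 is favoured over path 3, of the paths computed, and the barrier in electronic energy above the separated molecules at ωB97M-V/def2-TZVP//B3LYP-D3(BJ)/def2-SVP in the gas phase of path 3 lies 1.6 kcal/mol above that of path 4. Now path 1 and path 2. The barrier in electronic energy above the separated molecules at ωB97M-V/def2-TZVP//B3LYP-D3(BJ)/def2-SVP in the gas phase of path 1 lies 2.5 kcal/mol above that of path 4. The barrier in electronic energy above the separated molecules at ωB97M-V/def2-TZVP//B3LYP-D3(BJ)/def2-SVP in the gas phase of path 4 lies 2.5 kcal/mol below that of path 2. The four paths span a range of 2.5 kcal/mol between the lowest and the highest value of the barrier in electronic energy above the separated molecules at ωB97M-V/def2-TZVP//B3LYP-D3(BJ)/def2-SVP in the gas phase in the series.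

What sets the transition states apart? One question concerns the balance between the two new bonds. C6-C1 and N7-C4 are about equally far along at the transition state of path 1, and at the transition state of path 2, C6-C1 and N7-C4 are about equally far along. In the calculation, C6-C4 and N7-C1 are about equally far along at the transition state of path 3. A second question concerns the position along the path: the transition state is early in all four paths.

The charges on the two alkene carbons come next. Path 1 shows 0.01 e on C1 at the transition state of path 1 and -0.16 e on C4. Path 2 shows 0.00 e on C1 at the transition state of path 2 and -0.16 e on C4. Path 3 shows 0.01 e on C1 at the transition state of path 3 and -0.17 e on C4. Path 4 shows 0.01 e on C1 at the transition state of path 4 and -0.16 e on C4.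

Each path ends in its own ring, and the four products can be compared as well. Path 1 has a reaction energy of -40.2 kcal/mol in electronic energy between the separate, relaxed molecules of the two sides at ωB97M-V/def2-TZVP//B3LYP-D3(BJ)/def2-SVP in the gas phase on path 1. Path 2 has a reaction energy of -41.0 kcal/mol in electronic energy between the separate, relaxed molecules of the two sides at ωB97M-V/def2-TZVP//B3LYP-D3(BJ)/def2-SVP in the gas phase on path 2. Path 3 has a reaction energy of -41.7 kcal/mol in electronic energy between the separate, relaxed molecules of the two sides at ωB97M-V/def2-TZVP//B3LYP-D3(BJ)/def2-SVP in the gas phase on path 3. Path 4 has a reaction energy of -43.3 kcal/mol in electronic energy between the separate, relaxed molecules of the two sides at ωB97M-V/def2-TZVP//B3LYP-D3(BJ)/def2-SVP in the gas phase on path 4.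

A second set of barrier values stands beside the first. Path 1 has a 14.2 kcal/mol barrier in electronic energy above the separated molecules at B3LYP-D3(BJ)/def2-SVP in the gas phase on path 1. Path 2 has a 14.0 kcal/mol barrier in electronic energy above the separated molecules at B3LYP-D3(BJ)/def2-SVP in the gas phase on path 2. Path 3 has a 13.3 kcal/mol barrier in electronic energy above the separated molecules at B3LYP-D3(BJ)/def2-SVP in the gas phase on path 3. Path 4 has an 11.8 kcal/mol barrier in electronic energy above the separated molecules at B3LYP-D3(BJ)/def2-SVP in the gas phase on path 4.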